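I start with what is drawn. In `COC(=O)C[N+:7](=[CH2:1])[O-:2]` everything centres on N7. It carries three neighbours: the methylene end C1, held by a double bond; the oxygen O2, with its negative charge; and a further methylene that leads on to the methyl ester group. N7 bears the positive charge. The ester group stands one carbon away from N7, and C1 carries only hydrogens. So the two outer atoms of this unit are C1 and O2, with N7 between them.

Now the partner, `O=C(C(F)(F)F)[CH:6]=[CH2:4]`. Its double bond runs between C4 and C6. C4 is a bare terminal methylene. C6 carries one hydrogen and the ketone group, and the trifluoromethyl group sits on the far side of that carbonyl. So C4 has only hydrogens on it, and the whole ketone group hangs on C6.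

Next I read the product, `COC(=O)C[N:7]1[CH2:1][CH2:4][C@@H:6](C(=O)C(F)(F)F)[O:2]1`. C1 is joined to C4, and O2 is joined to C6. So C1-C4 forms and O2-C6 forms. C1-N7 drops to a single bond, and C4-C6 drops to a single bond. The product holds a five-membered ring. N7 and O2 are neutral as drawn there, and C6 is a stereocentre. The ester group and the ketone group appear unchanged on both sides.

The step drawn here, read from left to right, is a 1,3-dipolar cycloaddition of a nitrone to an alkene.

That leaves me with open questions. How many stages does the path have? Where on it does the transition state lie, and how high is it? Do C1-C4 and O2-C6 change together, or one after the other? The transition state in the calculation has the shape exo, with the ketone's carbonyl group s-cis to the C4-C6 double bond.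

I fix my terms before I touch any number. Energies are given in electronic energy at B3LYP-D3(BJ)/def2-SVP in the gas phase, unless something else is named, and a barrier is counted from the complex of the two partners. For the bonds, the bond orders are of Wiberg's kind, in the IAO basis and the charges are IAO charges.

I take the stages now. In the calculation, the path runs in one stage.

Then the transition state and its place. On the computed path, the transition state lies at 42% of the stretch of the path in which the bonds change. Judged by how far the bond changes have come, the transition state is early.

Its height is my next concern. The climb to it comes out as a barrier in electronic energy above the complex of the two partners at B3LYP-D3(BJ)/def2-SVP in the gas phase that comes to 9.4 kcal/mol. Beside it stands a barrier in electronic energy above the complex of the two partners at ωB97M-V/def2-TZVP//B3LYP-D3(BJ)/def2-SVP in the gas phase that comes to 12.9 kcal/mol.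

Which of the two new bonds has come further at that saddle point? At the transition state, C1-C4 is further along than O2-C6.

I move on along the path, and I keep my eye on the two new bonds, C1-C4 and O2-C6, with the energy beside them. 50% into the stretch of the path in which the bonds change, the electronic energy at B3LYP-D3(BJ)/def2-SVP in the gas phase stands at 8.2 kcal/mol above the complex of the two partners; C1-C4 is 1.89 Å long (bond order 0.62), O2-C6 is 2.33 Å long (0.29).

Now I settle the sequence of the two bonds. As for the sequence, along the path C1-C4 changes before O2-C6. I want that in positions on the path. C1-C4 is half changed at 44% of the stretch of the path in which the bonds change, and O2-C6 is half changed at 70% of that stretch.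

I look once more at the same pair, C1-C4 and O2-C6, with the ring atoms N7 and C6 in view. 98% into the stretch of the path in which the bonds change, the electronic energy at B3LYP-D3(BJ)/def2-SVP in the gas phase stands at 12.5 kcal/mol below the complex of the two partners; C1-C4 is 1.55 Å long (bond order 0.97), O2-C6 is 1.59 Å long (0.83). At 98% of that stretch the path is not yet at its end: the energy there lies 5.5 kcal/mol above the minimum at the product end of the path. The calculation gives a reaction energy of -18.0 kcal/mol in electronic energy between the minima at the two ends of the path at B3LYP-D3(BJ)/def2-SVP in the gas phase.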